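In `C/[C:2](=[N:3]\O)[CH2:6][C:1](N)=O>>C[C:2]([N:3](O)[C:1](N)=O)=[CH2:6]` the groups on the reacting atoms can be read straight off the drawing. A class means here the same pattern of bonds that form, break or change their order, between the same elements; its members are steps of two public data sets, computed anew. The molecule on the left is the oxime of acetoacetamide, an open chain of four carbons with no ring in it and no formal charge on any atom. C2 carries a methyl group and is double-bonded to N3. N3 carries a hydroxyl group, which makes this end of the molecule the oxime. C6 is a methylene carbon with two hydrogens, lying between C2 and C1. C1 is the carbon of a primary amide: it bears a carbonyl oxygen and an amino group, and its remaining bond goes to C6. The methyl group, the hydroxyl group, the carbonyl oxygen and the amino group appear on neither list of bonds that form or break, and C6 keeps both of its hydrogens. The two sides of the arrow are isomers. Four bonds change, all among the four atoms C1, C2, N3 and C6. The C6-C1 bond breaks, taking the amide carbon with its oxygen and amino group off the chain. The C1-N3 bond forms, placing that carbon on the oxime nitrogen. C2-N3 drops to a single bond, and C6-C2 rises to a double bond. The product is `[CH2:6]=[C:2](C)[N:3](O)[C:1](N)=O`, a urea: its carbonyl carbon now stands between two nitrogens, N3 bears the hydroxyl group, C1 and C2, and C6 is a terminal methylene carbon. At the saddle point the reacting atoms C1, C6, C2 and N3 form a ring of four atoms. Gas phase, electronic energies, barriers from the minimum at the reactant end of the path; the geometries come from B3LYP-D3(BJ)/def2-SVP. -0.2 kcal/mol: by so much this step's barrier moves from B3LYP/def2-SVP, 63.0 kcal/mol, to B3LYP-D3(BJ)/def2-SVP, 62.8 kcal/mol. In its class, 282 steps computed alike, the same change comes to -0.1 kcal/mol in the median and to between -0.8 kcal/mol and +0.5 kcal/mol in eight of ten: this step lies inside that span. A small median move, -0.1 kcal/mol: what counts on a next step of this class computed alike is the allowance, 0.7 kcal/mol around the barrier at B3LYP/def2-SVP with the median added: it held in eight of ten or more of these steps. On this step itself 63.0 kcal/mol with the median added gives 62.9 kcal/mol, 0.1 kcal/mol from the 62.8 kcal/mol at B3LYP-D3(BJ)/def2-SVP: within that allowance; with nothing added the two barriers lie 0.2 kcal/mol apart; this step is one of the 282 steps counted.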